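Read as drawn, the dipole `CC(C)/[CH:9]=[S+:7]/[O-:5]` carries an isopropyl group on C9, and S7 and O5 complete it. The alkene `Brc1ccc([CH:4]=[CH2:6])cc1` carries a 4-bromophenyl group on C4 and ends in the methylene carbon C6. The alkene `C1CC1[CH:4]=[CH2:6]` carries a cyclopropyl group at the same position, and nothing else differs between the two pairs of partners. The reaction of the aryl pair is `CC(C)/[CH:9]=[S+:7]/[O-:5].Brc1ccc([CH:4]=[CH2:6])cc1>>CC(C)[C@@H:9]1[S:7][O:5][CH2:6][C@H:4]1c1ccc(Br)cc1`. Two bonds form, C9-C4 and O5-C6, and the product holds a five-membered ring of C9, S7, O5, C6 and C4. C9-S7 drops to a single bond, and C4-C6 drops to a single bond. The varied group therefore stands directly on an atom that gains a bond, and the path treated in both members is exo.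

The forecaster reasoned that the conjugated aryl ring would delocalize whatever develops on C4. The forecaster thought that the bent bonds of the cyclopropyl group would offer a weaker stabilization and would not extend the pi system. The forecaster judged that the aryl conjugation at C4 would outweigh the loss of conjugation from the starting alkene. The forecaster expected the 4-bromophenyl member to have the lower barrier, and it guessed a size for the gap between the two barriers.

The level is ωB97M-V/def2-TZVP//B3LYP-D3(BJ)/def2-SVP in the gas phase and the energies are given in electronic energy, unless something else is named; a barrier is counted from the separated molecules. The blind forecast that the 4-bromophenyl member would have the lower barrier holds: the barrier in electronic energy above the separated molecules at ωB97M-V/def2-TZVP//B3LYP-D3(BJ)/def2-SVP in the gas phase for the cyclopropyl member, 23.4 kcal/mol, is higher than that for the 4-bromophenyl member, 18.8 kcal/mol. On the size of the difference, the blind forecast of 2.0 kcal/mol for the gap by which the 4-bromophenyl member would lie below the other, both barriers taken in electronic energy above the separated molecules at ωB97M-V/def2-TZVP//B3LYP-D3(BJ)/def2-SVP in the gas phase, came out 2.6 kcal/mol too small. In the calculation, the barrier in electronic energy above the separated molecules at ωB97M-V/def2-TZVP//B3LYP-D3(BJ)/def2-SVP in the gas phase of the 4-bromophenyl member lies 4.6 kcal/mol below that of the cyclopropyl member.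

Next come the two transition states. By bond order is meant the Wiberg bond order in the IAO basis, by charge the IAO charge, at B3LYP-D3(BJ)/def2-SVP. The transition state is early in both members. The varied group stands on C4, one end of C9-C4, and O5-C6 closes at the methylene end. How evenly do these two bonds change? C9-C4 and O5-C6 are about equally far along at the transition state of the cyclopropyl member. Set across the pair, the synchronicity at the transition state of the 4-bromophenyl member, 0.89, is smaller than that at the transition state of the cyclopropyl member, 0.98.

The charges on the two alkene carbons come next. On the carbon that bears the varied group, the charge on C4 at the transition state of the cyclopropyl member, -0.16 e, is more positive than that at the transition state of the 4-bromophenyl member, -0.19 e. On the methylene carbon, the charge on C6 at the transition state of the 4-bromophenyl member, -0.16 e, is more positive than that at the transition state of the cyclopropyl member, -0.19 e. For the remaining measures, the two members are about the same in the mean share of their change in bond order that the two forming bonds have made, the charge on C9 and the charge on O5, all at the transition state.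

At the product end of the step, the reaction energy in electronic energy between the separate, relaxed molecules of the two sides at ωB97M-V/def2-TZVP//B3LYP-D3(BJ)/def2-SVP in the gas phase for the 4-bromophenyl member, -33.7 kcal/mol, is higher than that for the cyclopropyl member, -35.2 kcal/mol. One further pair of barriers remains, and in it the barrier in electronic energy above the separated molecules at B3LYP-D3(BJ)/def2-SVP in the gas phase for the 4-bromophenyl member, 7.5 kcal/mol, is lower than that for the cyclopropyl member, 12.2 kcal/mol.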